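Question: which bonds change in the step `C/[N+:1]([CH2-:4])=[CH:7]/[C:3](C)=O.CCO[C:9]#[CH:2]>>CCO[C:9]1=[CH:2][C@H:7]([C:3](C)=O)[N:1](C)[CH2:4]1`, and where does its barrier stand within its class?

As drawn, from left to right, this step is a 1,3-dipolar cycloaddition of an azomethine ylide to an alkyne.

Two bonds have to be made, C7-C2 and C4-C9, and no bond has to be broken; the C2-C9 triple bond drops to a double bond. In the ylide, N1 carries a methyl group and the formal positive charge, and it is double-bonded to C7. C4, a methylene end bonded to N1, carries the formal negative charge. C7 bears one hydrogen and an acetyl group, whose carbonyl carbon is C3. In the alkyne, C9 bears an ethoxy group through its oxygen, and C2 is the terminal carbon with one hydrogen. The ylide's acetyl-bearing carbon thus joins the terminal alkyne carbon, and its methylene end joins the ethoxy-bearing carbon. The product is neutral as drawn, and its five-membered ring runs through N1, C4, C9, C2 and C7. N1 has three single bonds there, to its methyl group, C4 and C7, and C7 is drawn as a stereocentre.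

The zero of every barrier is the separated molecules; barriers are told in electronic energy, at B3LYP-D3(BJ)/def2-SVP; the structures are the gas-phase ones throughout, and a solvent model is laid on them in single-point calculations. This step's barrier stands at 2.9 kcal/mol in the gas phase and at 4.6 kcal/mol in a conductor-like polarizable continuum model of toluene; that makes a shift of +1.7 kcal/mol. In the class as counted, 208 steps, the same change of medium shifts the barrier by +1.5 kcal/mol in the median, and by +1.0 kcal/mol to +1.8 kcal/mol in eight of ten; this step belongs to those counted and lies within that span. Should a further step of the class come up, its barrier in the gas phase plus 1.5 kcal/mol stands for the one in the conductor-like model of toluene; the margin on that is 0.5 kcal/mol, the farthest that the span runs from its median; the margin is as wide as the shift scatters in the class and says nothing of a model's accuracy. With this step's own numbers the rule reads 2.9 kcal/mol plus 1.5 kcal/mol, or 4.4 kcal/mol; the calculation in the conductor-like model of toluene gives 4.6 kcal/mol; the gap, 0.2 kcal/mol, lies inside the margin; without the 1.5 kcal/mol of the rule the gap is 1.7 kcal/mol.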